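Picture what the forecaster had on the desk: two drawn molecules, the product, the list of bonds that change, and nothing numerical at all. No geometry, no energy, no orbital. You can put yourself in the same seat. The reaction is `F[C:8]([CH:6]=[CH2:7])=[CH2:3].N#C/[CH:2]=[CH:4]/Cl>>N#C[C@H:2]1[CH2:3][C:8](F)=[CH:6][CH2:7][C@@H:4]1Cl`, and partner A is `[CH2:7]=[CH:6][C:8](=[CH2:3])F`, which bears C3, C6, C7 and C8, and partner B is `N#C/[CH:2]=[CH:4]/Cl`, which bears C2 and C4. Read the drawing with me. In partner A, C3 and C7 are the two methylene ends of a chain of four carbons, and C8 carries the fluorine. In partner B, C2 carries the cyano group and C4 the chlorine. In the product C7-C4 forms and C3-C2 forms, so a six-membered ring closes, with the fluorine still on C8.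

How did the forecaster get from there to a barrier? The forecaster reasoned that the cyano group and the chlorine both pull electrons out of partner B and should make it a reasonably good partner. It thought that the fluorine would pull and push at once, and that partner A should react roughly like its parent without fluorine. The forecaster also expected the cost of bringing two molecules into one to add to the free energy of activation.

What about the two new bonds? The forecaster argued that the cyano group could steady extra electron density or radical character on C2, so that C3-C2 should be the longer of the two at the saddle point. It expected C7-C4 to be the shorter one. The forecaster thought that the fluorine would push density toward C3, and that this would offset the difference in part without reversing it.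

And the place of the saddle point along the way? The forecaster pictured both bonds as still long but the ends of partner A as already bent out of shape. It reasoned that the transition state should therefore be balanced between the two sides, which it called central.

Now to the computed structure. The reacting atoms make a ring of six at the endo saddle point, which has a single imaginary frequency of 536i cm-1, and the path has a single stage. Start with the bond to the carbon that bears chlorine: the optimised geometry has C7-C4 measuring 2.21 Å at the transition state. On this distance, the forecast of 2.15 Å for C7-C4 came out 0.06 Å too short, which counts as a hit. Then the bond to the carbon with the cyano group, where you find C3-C2 measuring 2.29 Å. The forecast of 2.35 Å for C3-C2 came out 0.06 Å too long, which counts as a hit.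

How much bonding is there at these distances? A word on definitions before you read on: the bond orders are of Wiberg's kind, in the IAO basis and the charges are IAO charges, at B3LYP-D3(BJ)/def2-SVP. The analysis shows a bond order of 0.38 for C7-C4 at the transition state and a bond order of 0.33 for C3-C2. Set against the finished bonds, on average the two forming bonds stand at 35% of their change in bond order. As to where that puts the saddle point, the blind forecast that the transition state would be central does not hold: the transition state is early.

How high is the climb? You need the convention once: unless something else is named, an energy here is a free energy (harmonic, 1 M) at ωB97M-V/def2-TZVP on geometries from B3LYP-D3(BJ)/def2-SVP in the gas phase, and a barrier is counted from the separated molecules. At the level of the geometry itself the two partners meet a barrier of 28.6 kcal/mol in free energy (harmonic, 1 M) above the separated molecules at B3LYP-D3(BJ)/def2-SVP in the gas phase. Does another functional say the same? One of the range-separated ones yields a barrier of 34.2 kcal/mol in free energy (harmonic, 1 M) above the separated molecules at ωB97X-D/6-311+G(d,p)//B3LYP-D3(BJ)/def2-SVP in the gas phase. The reference value of this talk is a barrier of 34.8 kcal/mol in free energy (harmonic, 1 M) above the separated molecules at ωB97M-V/def2-TZVP//B3LYP-D3(BJ)/def2-SVP in the gas phase. Regarding that height, the blind forecast of 29.0 kcal/mol for the barrier in free energy (harmonic, 1 M) above the separated molecules at ωB97M-V/def2-TZVP//B3LYP-D3(BJ)/def2-SVP in the gas phase came out 5.8 kcal/mol too low.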